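What sits on the reacting atoms before anything moves? One nitrile oxide serves all four members: in `Fc1ccc([C:8]#[N+:9][O-:7])cc1` C8 carries the fluorophenyl ring and a triple bond to N9, and N9 carries O7, with a formal plus on N9 and a formal minus on O7. The alkyne is where the members differ. In `C[C:1]#[C:6]CO` C1 bears a methyl group and C6 bears the hydroxymethyl group. The methyl group stays on C1 throughout; only the group on C6 changes, to methoxy in `CO[C:6]#[C:1]C`, bromo in `C[C:1]#[C:6]Br` and trifluoromethyl in `C[C:1]#[C:6]C(F)(F)F`.

Which bonds have to be made? The drawing settles that: `Fc1ccc([C:8]#[N+:9][O-:7])cc1.C[C:1]#[C:6]CO>>C[c:1]1[c:8](-c2ccc(F)cc2)[n:9][o:7][c:6]1CO`. In each member two bonds form, C8-C1 and O7-C6, and the reacting atoms form a ring of five atoms at the transition state. The varied group stands on the carbon that receives O7, across the triple bond from the carbon that receives C8. Two pairs can be drawn up from what touches C6. In the methoxy and bromo members an oxygen or a bromine atom is bonded to C6; in the hydroxymethyl and trifluoromethyl members a carbon is.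

What can be claimed before any energy is known? Only a forecast. The forecaster reasoned that the barrier would be lowest where the alkyne offered a nucleophilic C1 and an electrophilic C6, or a small frontier-orbital gap. It expected that the methoxy group would push density onto C1 and close that gap, and that this member would have the lowest barrier. The forecaster reasoned that the trifluoromethyl group would pull the alkyne's empty orbital down. It thought that the polarity of that alkyne would suit the forming bonds poorly, and that the gain would be smaller than for methoxy. Bromine was thought to activate less than the trifluoromethyl group. The forecaster judged that the hydroxymethyl group would neither withdraw nor donate appreciably, and it expected that this member would have the highest barrier.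

That is a claim about four numbers, and what counts as a barrier has to be fixed before they can test it. What follows is electronic energy at ωB97M-V/def2-TZVP on geometries from B3LYP-D3(BJ)/def2-SVP in the gas phase wherever nothing else is named, with each barrier counted from the complex of the two partners. The blind forecast that the barriers would rise in the order the methoxy member, the trifluoromethyl member, the bromo member and the hydroxymethyl member does not hold: in rising order of the barrier in electronic energy above the complex of the two partners at ωB97M-V/def2-TZVP//B3LYP-D3(BJ)/def2-SVP in the gas phase: the trifluoromethyl member, 19.5 kcal/mol; the methoxy member, 21.3 kcal/mol, and the bromo member, 22.0 kcal/mol, and the hydroxymethyl member, 22.3 kcal/mol, about the same. How much room lies between the members? The calculation finds a range of 2.8 kcal/mol between the lowest and the highest value of the barrier in electronic energy above the complex of the two partners at ωB97M-V/def2-TZVP//B3LYP-D3(BJ)/def2-SVP in the gas phase in the series.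

Does anything else vary from member to member alongside the barrier? Begin with the energy between the two ends of the path. In rising order of the reaction energy in electronic energy between the minima at the two ends of the path at ωB97M-V/def2-TZVP//B3LYP-D3(BJ)/def2-SVP in the gas phase: the methoxy member, -87.0 kcal/mol; the bromo member, -80.7 kcal/mol; the trifluoromethyl member, -77.0 kcal/mol; the hydroxymethyl member, -74.0 kcal/mol.

Next comes the transition state itself, and any statement on its bonds needs a convention. Bond orders are Wiberg bond orders in the IAO basis, at B3LYP-D3(BJ)/def2-SVP. How far has the reaction come at that point? The transition state is early in all four members. Distance offers a second view, at the oxygen end of the new ring. In rising order of the length of O7-C6 at the transition state: the trifluoromethyl member, 2.23 Å; the bromo member, 2.29 Å; the hydroxymethyl member, 2.37 Å; the methoxy member, 2.46 Å.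

How evenly do the two new bonds change? In rising order of the synchronicity at the transition state: the methoxy member, 0.80, and the hydroxymethyl member, 0.84, about the same; the bromo member, 0.94, and the trifluoromethyl member, 0.96, about the same. And what are the separate bonds doing in each case? C8-C1 has made 23% of its change in bond order at the transition state of the hydroxymethyl member, while O7-C6 has made 17% of its change in bond order. C8-C1 has made 21% of its change in bond order at the transition state of the methoxy member, while O7-C6 has made 14% of its change in bond order. At the transition state of the bromo member, C8-C1 and O7-C6 are about equally far along, and the two forming bonds have made 19% of their change in bond order on average at the transition state of the bromo member. C8-C1 and O7-C6 are about equally far along at the transition state of the trifluoromethyl member, and the two forming bonds have made 20% of their change in bond order on average at the transition state of the trifluoromethyl member.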